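Take the bonds that have to be made and broken in `C[Si](C)(C)/[CH:9]=[CH:2]/[CH2:4][B:7]1OCCO1>>C[Si](C)(C)[C@@H:9]([CH:2]=[CH2:4])[B:7]1OCCO1`: B7-C9 and B7-C4. As drawn, from left to right, this step is a 1,3-borotropic shift of an allylboron compound.

What do you have on the left? You have a chain of three carbons, C4, C2 and C9, with boron on one end and silicon on the other. C4 is a methylene carbon, and it carries B7. C2 bears one hydrogen and is joined to C9 by a double bond, drawn trans. C9 bears one hydrogen and a trimethylsilyl group. And what else does the boron carry? B7 has two oxygens besides its carbon, and both belong to a ring. That ring holds five atoms: the boron, the two oxygens and the two carbons of the ethylene bridge between them. You will find no formal charge anywhere in the drawing.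

Now go through the changes at the reacting atoms. B7-C4 breaks, and B7-C9 forms, so the boron passes from one end of the chain to the other. In the same step C4-C2 rises to a double bond and C2-C9 drops to a single bond. Does anything else change? Look at the hydrogens: each carbon of the chain keeps the ones it has. The silicon stays on C9, and the bonds of the boron ring stay as drawn.

What is new on the right? C9 is now a stereocentre, drawn with one definite configuration, and it bears hydrogen, the trimethylsilyl group, B7 and C2. C4 is now the methylene end of a double bond.

On geometries from B3LYP-D3(BJ)/def2-SVP throughout: electronic energies in the gas phase, with barriers from the reactant at its lowest located minimum. Between M06-2X/def2-TZVP and ωB97M-V/def2-TZVP this step's barrier moves by +1.9 kcal/mol: from 35.7 kcal/mol to 37.6 kcal/mol. Of its class 87 steps are computed alike: for them that move has a median of +1.6 kcal/mol, and eight of ten lie between +1.2 kcal/mol and +1.8 kcal/mol: this step lies over the upper end of that span. What to allow for on a next step of this class computed alike: 0.4 kcal/mol around the barrier at M06-2X/def2-TZVP with the class's median added, as in eight of ten or more of these steps. On this step itself 35.7 kcal/mol with the median added gives 37.3 kcal/mol, 0.3 kcal/mol from the 37.6 kcal/mol at ωB97M-V/def2-TZVP: within that allowance; the allowance is the longer of the span's two sides, so a step beyond the span's nearer end can still lie within the allowance; taken as it is, the barrier at M06-2X/def2-TZVP misses that at ωB97M-V/def2-TZVP by 1.9 kcal/mol; this step is itself among the 87 steps counted.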